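Which end of `C#COCC` bonds to which end of `C=[N+](C)[N-]C(=O)C(F)(F)F`, and how can I reason that through?

Good question, and we can begin with nothing more than the drawing. Here is the second molecule you named, with its atoms labelled: `C[N+:2](=[CH2:6])[N-:1]C(=O)C(F)(F)F`. C6 is a methylene end, doubly bonded to N2. N2 bears a methyl group and the formal positive charge. Next to it stands N1, with the formal negative charge and the trifluoroacetyl group on it. The alkyne, labelled in the same way, is `CCO[C:9]#[CH:3]`. Its C9 bears the ethoxy group, and its C3 bears a single hydrogen. C6, N2 and N1 form a chain of three atoms, and the outer atoms C6 and N1 each take one alkyne carbon. Either way, a five-membered ring closes.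

There are two ways to make the pairing, and each has a name. One is drawn as `C[N+:2](=[CH2:6])[N-:1]C(=O)C(F)(F)F.CCO[C:9]#[CH:3]>>CCO[C:9]1=[CH:3][CH2:6][N:2](C)[N:1]1C(=O)C(F)(F)F`. Here C6-C3 forms, N1-C9 forms, and C9, the carbon with the ethoxy group, ends up on nitrogen: this is the substituted carbon at nitrogen path. The other is drawn as `C[N+:2](=[CH2:6])[N-:1]C(=O)C(F)(F)F.CCO[C:9]#[CH:3]>>CCO[C:9]1=[CH:3][N:1](C(=O)C(F)(F)F)[N:2](C)[CH2:6]1`. Here C6-C9 forms, N1-C3 forms, and C9 ends up on carbon: this is the substituted carbon at carbon path. On both paths C6-N2 drops to a single bond, and the triple bond of the alkyne becomes a double bond in the ring.

Before any energy, let us hear what someone working from the structures alone made of this fork. The forecaster reasoned that the trifluoroacetyl group would drain charge from N1 into its carbonyl. It reasoned that the ethoxy group would leave C3 as the nucleophilic end of the alkyne and C9 as the electrophilic end. The forecaster thought that the empty orbital of the dipole would be concentrated on C6. The best match should then put C3 on C6 and leave C9 for N1. The rival pairing should bring C3 to a depleted N1 and press C9 against C6, two electron-poor atoms. The forecaster expected that the substituted carbon at nitrogen path would have the lower barrier and put a size on the gap.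

The setting, unless another is named: electronic energy, ωB97M-V/def2-TZVP//B3LYP-D3(BJ)/def2-SVP, the gas phase, with a barrier measured from the separated molecules. On the order of the two barriers, the blind forecast that the substituted carbon at nitrogen path would have the lower barrier holds: the barrier in electronic energy above the separated molecules at ωB97M-V/def2-TZVP//B3LYP-D3(BJ)/def2-SVP in the gas phase on the substituted carbon at carbon path, 12.8 kcal/mol, is higher than that on the substituted carbon at nitrogen path, 7.0 kcal/mol. The barrier in electronic energy above the separated molecules at ωB97M-V/def2-TZVP//B3LYP-D3(BJ)/def2-SVP in the gas phase of the substituted carbon at nitrogen path lies 5.8 kcal/mol below that of the substituted carbon at carbon path. The substituted carbon at nitrogen path is favoured over the substituted carbon at carbon path, of the paths computed. The blind forecast of 4.0 kcal/mol for the gap by which the substituted carbon at nitrogen path would lie below the other, both barriers taken in electronic energy above the separated molecules at ωB97M-V/def2-TZVP//B3LYP-D3(BJ)/def2-SVP in the gas phase, came out 1.8 kcal/mol too small, which counts as a hit.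

The two ring products deserve a look next. The reaction energy in electronic energy between the separate, relaxed molecules of the two sides at ωB97M-V/def2-TZVP//B3LYP-D3(BJ)/def2-SVP in the gas phase on the substituted carbon at carbon path, -65.9 kcal/mol, and that on the substituted carbon at nitrogen path, -66.0 kcal/mol, are about the same. A second pair of barriers is worth setting beside the ones you have seen. The barrier in electronic energy above the separated molecules at B3LYP-D3(BJ)/def2-SVP in the gas phase on the substituted carbon at carbon path, 6.9 kcal/mol, is higher than that on the substituted carbon at nitrogen path, -1.0 kcal/mol.

Now go to the transition states themselves, and ask what the two paths share and where they part. Bond orders are Wiberg bond orders in the IAO basis and charges are IAO charges, at B3LYP-D3(BJ)/def2-SVP. The transition state is early in both paths, and the two paths are about the same in the mean share of their change in bond order that the two forming bonds have made and the charge on C6, all at the transition state.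

How evenly do the two new bonds share the work? The synchronicity at the transition state of the substituted carbon at carbon path, 0.78, is larger than that at the transition state of the substituted carbon at nitrogen path, 0.24. At the transition state of the substituted carbon at nitrogen path, C6-C3 is further along than N1-C9.

Then look at the two alkyne carbons. The substituted carbon at nitrogen path shows a charge of 0.24 e on C9 at the transition state of the substituted carbon at nitrogen path beside a charge of -0.30 e on C3. The substituted carbon at carbon path shows a charge of 0.11 e on C9 at the transition state of the substituted carbon at carbon path beside a charge of -0.26 e on C3.

Last comes the nitrogen that carries the trifluoroacetyl group. The charge on N1 at the transition state of the substituted carbon at carbon path, -0.31 e, is more positive than that at the transition state of the substituted carbon at nitrogen path, -0.39 e.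

Does the charge on N1 at the transition state go along with the barrier?

In this pair the lower barrier in electronic energy above the separated molecules at ωB97M-V/def2-TZVP//B3LYP-D3(BJ)/def2-SVP in the gas phase goes with the more negative charge on N1 at the transition state.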